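`Fc1c(F)c(F)c([C:6]([CH:9]=[C:7]=[O:1])=[O:5])c(F)c1F.[CH:8]#[CH:4]`

Notes to self, pentafluorophenyl case. Start with what hangs on the reacting atoms. C6 is a carbonyl carbon: it bears O5 and the pentafluorophenyl ring, and it is joined to C9. C9 carries one hydrogen and is joined to C7, the central carbon of the ketene, which is double-bonded to O1. The partner is acetylene, with C4 and C8, one hydrogen on each.

`Fc1c(F)c(F)c([C:6]([CH:9]=[C:7]=[O:1])=[O:5])c(F)c1F.[CH:8]#[CH:4]>>Fc1c(F)c(F)c(-[c:6]2[cH:9][c:7](=[O:1])[cH:4][cH:8][o:5]2)c(F)c1F`

As drawn, from left to right, this step is a [4+2] cycloaddition of an alpha-oxoketene with an alkyne to a 4H-pyran-4-one. Two bonds must form: O5-C8 and C7-C4. The product carries a six-membered ring with one oxygen in it.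

What would one expect from these structures? The forecaster reasoned that C7 should be strongly electrophilic and should take the first contact from C4. It reasoned that the lone pair on O5 would reach C8 only weakly, so that O5-C8 would lag behind C7-C4. The forecaster concluded that the path would run in two stages through one saddle. The forecaster assumed that ring closure would ask little distortion of the ketene, and it expected a central transition state. The forecaster thought that the pentafluorophenyl group would make C7 more reactive and that acetylene would be a poor nucleophile, and it weighed the two against each other to guess the barrier.

Conventions, so I keep them straight. Barriers are counted from the complex of the two partners; unless something else is named they are given in electronic energy, in the gas phase, at B3LYP-D3(BJ)/def2-SVP. Also, by bond order is meant the Wiberg bond order in the IAO basis.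

Atoms to watch along the path: O5 and C8, C7 and C4. 3% into the stretch of the path in which the bonds change, the electronic energy at B3LYP-D3(BJ)/def2-SVP in the gas phase stands at 12.5 kcal/mol above the complex of the two partners; O5-C8 is 2.40 Å long (bond order 0.05), C7-C4 is 2.46 Å long (0.08).

Where does the transition state lie? The transition state comes at 33% of the stretch of the path in which the bonds change.

How long are O5-C8 and C7-C4 at that point? 33% into the stretch of the path in which the bonds change, the electronic energy at B3LYP-D3(BJ)/def2-SVP in the gas phase stands at 19.0 kcal/mol above the complex of the two partners; O5-C8 is 2.19 Å long (bond order 0.19), C7-C4 is 2.07 Å long (0.34). The blind forecast that the transition state would be central does not hold: the two forming bonds have made 24% of their change in bond order at the transition state, on average: by that measure (under 40% early, over 60% late) it is early; where it lies on the way, in per cent of the stretch, is another measure.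

Height of the saddle next. For the climb there is a barrier of 25.0 kcal/mol in electronic energy above the complex of the two partners at ωB97M-V/def2-TZVP//B3LYP-D3(BJ)/def2-SVP in the gas phase. Beside it stands a barrier of 19.0 kcal/mol in electronic energy above the complex of the two partners at B3LYP-D3(BJ)/def2-SVP in the gas phase. The blind forecast of 22.0 kcal/mol for the barrier in electronic energy above the complex of the two partners at B3LYP-D3(BJ)/def2-SVP in the gas phase was 3.0 kcal/mol too high.

Do O5-C8 and C7-C4 change together or one after the other? The blind forecast that C7-C4 would change before O5-C8 along the path has the numbers leaning for it: they put C7-C4 ahead, though not by enough on every measure for a firm call. C7-C4 is further along than O5-C8 at the transition state. Along the path, C7-C4 is half changed at 45% of the stretch of the path in which the bonds change, and O5-C8 is half changed at 58% of that stretch.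

As for the shape of the path, the blind forecast that the path would run in two stages does not hold: along the path the bonds change in one stage.

Back to O5-C8 and C7-C4 for the last look. 96% into the stretch of the path in which the bonds change, the electronic energy at B3LYP-D3(BJ)/def2-SVP in the gas phase stands at 41.0 kcal/mol below the complex of the two partners; O5-C8 is 1.50 Å long (bond order 0.98), C7-C4 is 1.51 Å long (1.01).

The point at 96% of that stretch is not the path's end: its energy stands 18.6 kcal/mol above the minimum at the product end of the path. The calculation gives a reaction energy in electronic energy between the minima at the two ends of the path at B3LYP-D3(BJ)/def2-SVP in the gas phase that comes to -59.6 kcal/mol.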